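Problem. Water adds to an aldehyde that carries an amidine group on its methylene carbon, in the single step `[H]/N=[C:5](\N)[CH2:8][CH:2]=[O:4].[OH2:7]>>[H]/N=[C:5](\N)[CH:2]([OH:4])[CH2:8][OH:7]`. How high is the barrier, and which of the two new bonds between heavy atoms, C2-C5 or C8-O7, is further along at the transition state? The convention of the answer: unless something else is named, an energy here is an electronic energy at B3LYP-D3/TZVP in the gas phase, and a barrier is counted from the separate reactants, each as the data set optimised it on its own. The RGD1 data set gives the energies, at B3LYP-D3/TZVP; ours, on the set's geometries, are the bond orders and charges, at B3LYP-D3(BJ)/def2-SVP; the set assigned the saddle point to this reaction with a trained classifier, and it reports no path followed from it at a DFT level.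

Solution. Read the drawn structures. In the reactant `[H]/N=[C:5](\N)[CH2:8][CH:2]=[O:4]` the amidine carbon C5 is bonded to the methylene carbon C8, and C8 is bonded to the aldehyde carbon C2, which carries O4 by a double bond. In the product `[H]/N=[C:5](\N)[CH:2]([OH:4])[CH2:8][OH:7]` the amidine carbon sits on C2, O4 bears a hydrogen, and C8 bears a hydroxyl group. The bond C8-C5 breaks and the bond C2-C5 forms, so the amidine group changes its place between neighbouring carbons. From the water molecule, the bond O7-H7 breaks, C8-O7 forms and O4-H7 forms. The bond C2-O4 drops to a single bond. The reacting atoms C5, C8, O7, H7, O4 and C2 make up a ring of six atoms at the saddle point.

The questions left are how much this costs and where the proton stands.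

The forecaster reasoned that the amidine carbon could bridge the two carbons and that its nitrogen lone pairs would steady positive character on it. It thought that a proton on the carbonyl oxygen would make the aldehyde carbon a readier target for the shifting group. Against this, the forecaster argued that water would have to attack the methylene carbon just as the amidine carbon leaves it, with the proton handed over in the same arrangement; it mistook that methylene for an unactivated one, though C8 is α to both the aldehyde and the amidine. With no acid or base to relay the proton, it expected a cost above that of a plain addition of water to a carbonyl group.

For the climb the calculation gives a barrier of 62.8 kcal/mol in electronic energy at B3LYP-D3/TZVP in the gas phase (above the separate reactants, each as the data set optimised it on its own). On this height: the blind forecast of 62.0 kcal/mol for the barrier in electronic energy at B3LYP-D3/TZVP in the gas phase (above the separate reactants, each as the data set optimised it on its own) lies 0.8 kcal/mol under the calculated value and counts as a hit. Between the two sides the calculation gives a -5.3 kcal/mol reaction energy in electronic energy at B3LYP-D3/TZVP in the gas phase (between the molecules of the two sides, each as the data set optimised it on its own). For the back reaction it gives a reverse barrier of 68.2 kcal/mol in electronic energy at B3LYP-D3/TZVP in the gas phase (above the product as the data set optimised it on its own).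

Now the proton. The forecaster expected it to stand roughly between the two oxygens, somewhat closer to the water oxygen. It reasoned that the proton's shift should be less advanced than the reorganisation of the heavy atoms.

The saddle point found by the calculation shows an O7-H7 distance of 1.01 Å at the transition state and an O4-H7 distance of 1.72 Å. On the breaking bond to hydrogen: the forecast of 1.15 Å for O7-H7 is 0.14 Å longer than the calculated value and counts as a hit. On the forming one: the forecast of 1.25 Å for O4-H7 is 0.47 Å shorter than the calculated value.

How far has each bond changed at the saddle point? A word on the measure: charges are IAO charges and bond orders are Wiberg bond orders in the IAO basis, at B3LYP-D3(BJ)/def2-SVP on the data set's geometries. For the shifting group the calculation gives these shares: C8-C5 has made 75% of its change in bond order at the transition state, and C2-C5 has made 66% of its change in bond order. For the bonds of the water molecule: C8-O7 has made 28% of its change in bond order, O7-H7 has made 19% of its change in bond order, and O4-H7 has made 17% of its change in bond order. The carbonyl bond shows a bond order of 1.24 for C2-O4. The spread of these shares is condensed in a synchronicity of 0.64 at the transition state.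

The two new heavy-atom bonds can be set side by side: the bond order of C2-C5 at the transition state, 0.63, is larger than that of C8-O7, 0.27. The distances that the calculation gives are a C2-C5 distance of 1.71 Å at the transition state and a C8-O7 distance of 2.17 Å. On the second question of the problem: at the transition state, C2-C5 is further along than C8-O7.

In short: a barrier of 62.8 kcal/mol in electronic energy at B3LYP-D3/TZVP in the gas phase (above the separate reactants, each as the data set optimised it on its own); C2-C5 further along than C8-O7 at the transition state.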